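`C=C[N:2]=[N+:1]=[N-:3].CC(=O)OC[C:4]#[C:9]C>>C=C[n:2]1[n:1][n:3][c:9](C)[c:4]1COC(C)=O`

`C=C[N:2]=[N+:1]=[N-:3].C[C:9]#[C:4]c1cccnc1>>C=C[n:2]1[n:1][n:3][c:9](C)[c:4]1-c1cccnc1`

Each of the two reactions drawn here, read from left to right, is a 1,3-dipolar cycloaddition of an azide to an alkyne.

Both the acetoxymethyl member and the 3-pyridyl member start from the same molecule, vinyl azide: a vinyl group stands on N2, and the chain of nitrogens runs on through N1, drawn with a positive formal charge, to the terminal N3, drawn with a negative one. The partner in each member is an internal alkyne with a triple bond between C4 and C9, and C9 carries a methyl group in both. In both members two bonds form, N2-C4 and N3-C9, and no bond breaks as drawn. The one group that differs sits on C4, an atom on which a new bond forms. In the acetoxymethyl member it is the acetoxymethyl group, whose methylene carbon is bonded to C4 and carries the ester oxygen. In the 3-pyridyl member it is the 3-pyridyl group, whose ring carbon bonded to C4 stands one carbon away from the ring nitrogen. Each product is a triazole with a five-membered ring. That ring runs through N2, N1, N3, C9 and C4, with the vinyl group on N2, the methyl group on C9 and the varied group on C4.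

Every barrier below is an electronic energy at B3LYP-D3(BJ)/def2-SVP; for either member a barrier is the height above the separated molecules; no structure is optimised anew in the solvent model: the geometries are the gas-phase ones; no lower barrier is named where the two lie within 1.0 kcal/mol.

In the gas phase one finds a barrier of 14.3 kcal/mol for the acetoxymethyl member and of 15.0 kcal/mol for the 3-pyridyl member: 0.7 kcal/mol apart, and so too close to call.

In a conductor-like polarizable continuum model of acetonitrile the barrier is 15.9 kcal/mol for the acetoxymethyl member and 17.0 kcal/mol for the 3-pyridyl member: the two lie 1.1 kcal/mol apart, and the acetoxymethyl member has the lower barrier.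

From the gas phase to the conductor-like model of acetonitrile the acetoxymethyl member's barrier moves by +1.6 kcal/mol and the 3-pyridyl member's by +2.0 kcal/mol; with its sign, as the 3-pyridyl member's barrier less the acetoxymethyl member's, the gap reads +0.7 kcal/mol and then +1.1 kcal/mol: a move of 0.4 kcal/mol.

Over 420 counted pairs, made of 327 reactions of this class, a gap moves by 0.3 kcal/mol in the median where a barrier moves by 2.0 kcal/mol (sizes alone), and by 0.8 kcal/mol or less in eight pairs of ten; of the 226 pairs whose gap is called in the gas phase, the order is kept in the conductor-like model of acetonitrile by 185, turned round by none and too close to call for 41; this pair is one of those counted.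

As for a further pair of this class, take the gap in the gas phase as the estimate of the gap in the conductor-like model of acetonitrile, usually to within 0.8 kcal/mol; the barriers themselves move at least twice as far: 2.0 kcal/mol in the median against 0.3 kcal/mol; the 0.8 kcal/mol comes from the spread of the gaps' moves and holds nothing of the error of the continuum model.

This pair's gap moves by 0.4 kcal/mol, within the 0.8 kcal/mol that eight of ten keep; and an order that cannot be called in the gas phase is called in the conductor-like model of acetonitrile: the lower barrier is the acetoxymethyl member's.

How often such an estimate holds was counted on some computed cases of the class; for further cases it may hold less often.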